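`CC(=O)/[CH:9]=[CH:4]/[O:7][CH2:2]/[CH:3]=[CH:8]\C>>CC(=O)[C@H:9]([C@@H:8](C)[CH:3]=[CH2:2])[CH:4]=[O:7]`

Of the single bond between the ether oxygen and its allylic methylene carbon, and the new bond between the enone carbon next to the acetyl group and the methyl-bearing alkene carbon, which has come furthest at the transition state?

As drawn, the reactant `CC(=O)/[CH:9]=[CH:4]/[O:7][CH2:2]/[CH:3]=[CH:8]\C` is an allyl vinyl ether: a butenyl group hangs on an oxygen that is joined to the alkene of an enone. The product `CC(=O)[C@H:9]([C@@H:8](C)[CH:3]=[CH2:2])[CH:4]=[O:7]` holds an aldehyde, a methyl ketone and a vinyl group. C9-C8 forms and O7-C2 breaks, and the reacting atoms make a ring of six atoms in a boat shape.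

In the order reactant end of the path, transition state, product end, the bonds that change have these Wiberg orders (IAO basis, at B3LYP-D3(BJ)/def2-SVP): C9-C8 0.00, 0.23, 0.97; O7-C2 0.92, 0.31, 0.00; C4-O7 1.14, 1.49, 1.93; C2-C3 1.03, 1.46, 1.97; C9-C4 1.71, 1.40, 0.97; C3-C8 1.91, 1.48, 1.01.

For the ether link and the new carbon-carbon link, at the transition state O7-C2, which breaks, has gone through 66% of its change in bond order, the most among the bonds that form or break, and C9-C8, which forms, through 24%, the least.

A synchronicity of 1 would mean that the bonds that form or break (C9-C8 and O7-C2) have all gone through the same share of their change in bond order at the transition state; it is 0.53, and the bonds that only change their order are not counted in it.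

The transition state has a single imaginary frequency of 342i cm-1; of the stretching of the two forming and breaking bonds in that mode O7-C2 makes up the largest share, 58%.

The IAO charges on the labelled atoms, at B3LYP-D3(BJ)/def2-SVP, in e, again at the reactant end of the path, the transition state and the product end: C9 -0.28, -0.25, -0.20; C4 0.10, 0.17, 0.26; O7 -0.30, -0.42, -0.36; C2 -0.05, -0.12, -0.30; C3 -0.17, -0.17, -0.12; C8 -0.11, -0.02, -0.09.

O7 is the ether oxygen of the reactant, placed between the allylic methylene group and the enone alkene, and it is the aldehyde oxygen of the product; on the way to the transition state O7 has become more negative by 0.12 e: the largest such shift among the labelled atoms.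

The Wiberg orders of an atom's own changing bonds, summed at the reactant end of the path, then at the transition state, then at the product end: O7 (O7-C2 and C4-O7): 2.06, 1.80, 1.93, with its lowest value at the transition state.

For the passage of the allyl vinyl ether through this ring of six atoms the calculation finds a barrier in electronic energy above the reactant at its lowest located minimum at ωB97M-V/def2-TZVP//B3LYP-D3(BJ)/def2-SVP in the gas phase that comes to 37.1 kcal/mol.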